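For the step `O=C1CC[N:5](C[C@]21[C@]1(C(Nc3c1cccc3)=O)N[C@H](c1ccccc1)[C@@H]2c1ccccc1)C.[CH2:6](C=C)[Br:4]>>C=C[CH2:6][N@@+:5]1(C)CCC(=O)[C@]2(C1)[C@@H](c1ccccc1)[C@@H](c1ccccc1)N[C@@]21C(=O)Nc2ccccc21.[Br-:4]`, which bonds change, what do they look like at the transition state, and how high does the barrier lie? N5 carries a methyl group and two methylene groups, and two of these three groups belong to a ring. That ring has six members and also holds a ketone group and a spiro carbon. C6 is a methylene carbon that bears Br4 and a vinyl group. The substrate has two other nitrogen atoms, a secondary amine and an amide, and neither is among the reacting atoms. On the product side N5 bears four carbon groups and a positive formal charge, and bromide stands alone as an anion. The vinyl group and the ketone are drawn alike on both sides. So N5-C6 forms and C6-Br4 breaks. The step is an SN2 attack on an alkyl halide by a tertiary amine.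

How long are these two bonds at the saddle point? The optimised structures have a C6-Br4 distance of 1.96 Å at the reactant end, and the saddle point shows N5-C6 of length 1.98 Å and C6-Br4 at 2.58 Å at the transition state. Beside these stands N5-C6 measuring 1.52 Å at the product end of the path. What are the bond orders of the two bonds there? Here GFN2-xTB yielded charges and Wiberg bond orders. The saddle point has an N5-C6 bond order of 0.35 at the saddle beside a C6-Br4 bond order of 0.44. Which partner gives electrons to the other? The substrate has given up charge at the transition state, and the allyl bromide has taken up charge at the transition state.

How high is the step? Energies and coordinates stem from a neural network potential, OrbMol v2. For the height, counting starts at the complex of both partners, in gas-phase free energy (298 K, 1 atm, Grimme's treatment of low modes), unless said otherwise. For this step the calculation shows a barrier of 26.3 kcal/mol. The barrier rests on a single initial conformer. The potential approximates ωB97M-V/def2-TZVPD.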